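On seeing the structures, the forecaster pictured a cyclic array in which all the changes of this step would happen at once. What has to happen can be read off the drawing `C[CH:5]([CH:6]=[O:9])[NH:4]O.C[OH:3]>>C[O:3][CH:5](C)[CH:6]([OH:9])[NH:4]O`. The nitrogen N4 leaves C5 and is joined to the aldehyde carbon C6, the methanol oxygen O3 takes the vacated place at C5, and H3 passes from O3 to the carbonyl oxygen O9. For the names used below, partner A is `C[CH:5]([CH:6]=[O:9])[NH:4]O`, which bears N4, C5, C6 and O9, and partner B is `C[OH:3]`, which bears H3 and O3.

The forecaster reasoned that nothing in the gas phase would ease such a step. It argued that a strong single bond at C5 would have to be given up, and that the new bond at the carbonyl carbon would repay this only in part. The forecaster judged the nitrogen, with its hydroxyl group, to be a poor nucleophile for bridging, and it thought the methyl group on C5 would offer only weak support to any positive character there. Methanol was thought to be a feeble nucleophile as well. The barrier was therefore expected to be very high. The forecaster inferred that the old bonds would have to give way before the new ones paid back, so that the transition state should be central. It expected the new bond from O3 to C5 to be still long at that point. The proton, in the forecaster's view, would go after the heavy atoms, so that its old bond to O3 should be only somewhat stretched.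

The geometry comes before the energies. In the optimised saddle point the reacting atoms form a ring of six atoms. At the carbon that changes its partner, the structure has C5-O3 measuring 2.16 Å at the transition state, beside C5-N4 measuring 2.00 Å. The forecast of 2.05 Å for C5-O3 was 0.11 Å too short, which counts as a hit. The proton's old bond, with O3-H3 measuring 0.97 Å at the reactant end of the path, appears with O3-H3 measuring 1.04 Å at the transition state. On this length, the forecast of 1.15 Å for O3-H3 was 0.11 Å too long, which counts as a hit.

How far each bond has come is a matter of bond orders; the charges are IAO charges and the bond orders are of Wiberg's kind, in the IAO basis, at B3LYP-D3(BJ)/def2-SVP. For the migrating nitrogen, C6-N4 stands at 78% of its change in bond order at the transition state, and C5-N4 stands at 62% of its change in bond order. On the methanol side, C5-O3 stands at 28% of its change in bond order, while O3-H3 stands at 19% of its change in bond order. Over the whole set, the several forming and breaking bonds have made 41% of their change in bond order on average. As to where the saddle point lies, the blind forecast that the transition state would be central holds: this is a central transition state.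

There remains the height. As a convention, barriers are counted from the separated molecules; unless something else is named they are given in electronic energy, in the gas phase, at ωB97M-V/def2-TZVP//B3LYP-D3(BJ)/def2-SVP. On the geometry's own surface the calculation yields a 47.7 kcal/mol barrier in electronic energy above the separated molecules at B3LYP-D3(BJ)/def2-SVP in the gas phase. A second functional on the same structures returns a 55.7 kcal/mol barrier in electronic energy above the separated molecules at M06-2X/def2-TZVP//B3LYP-D3(BJ)/def2-SVP in the gas phase. The reference value of this account is a 54.6 kcal/mol barrier in electronic energy above the separated molecules at ωB97M-V/def2-TZVP//B3LYP-D3(BJ)/def2-SVP in the gas phase. Against that figure, the blind forecast of 58.0 kcal/mol for the barrier in electronic energy above the separated molecules at ωB97M-V/def2-TZVP//B3LYP-D3(BJ)/def2-SVP in the gas phase was 3.4 kcal/mol too high.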